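The ring of atoms in which the bonds change can be read from the reaction as drawn: `C[C:8]#[N+:5][O-:9].COC(=O)[C:7](F)=[CH2:4]>>COC(=O)[C@@:7]1(F)[O:9][N:5]=[C:8](C)[CH2:4]1`. Three of its atoms come from the partner with the chain C8, N5, O9, and two come from the partner with the double bond between C4 and C7. At the transition state these reacting atoms form a ring of five atoms, C8, N5, O9, C7 and C4, and the ester carbonyl group is s-cis to the C4-C7 double bond.

What does each partner bring? In the nitrile oxide, C8 carries a methyl group and a triple bond to N5. N5 bears a formal positive charge, and O9, singly bonded to N5, bears a formal negative charge. In the other partner, C4 is a methylene end, while C7 carries the fluorine and the methyl ester group.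

Which ends meet? The labels of the product settle this. C8-C4 forms, joining the methylene end to the carbon with the methyl group. O9-C7 forms, joining the oxygen to the carbon with the fluorine and the ester group. Two bonds form, and no bond breaks as drawn.

What becomes of the multiple bonds? C8-N5 drops from a triple to a double bond. C4-C7 drops to a single bond.

What does the product look like? It holds a five-membered ring as drawn. O9 is bonded to N5 and C7, and C4 keeps two hydrogens and stands between C7 and C8. C8 keeps its methyl group. C7 now carries four different groups, namely O9, C4, the fluorine and the ester group, and the product is drawn with one configuration at that carbon. No formal charge remains on any atom.

How high is the barrier of this step?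

Energies are electronic, at B3LYP-D3(BJ)/def2-SVP; the barrier is counted from the complex of the two partners; each number in a solvent rests on single points at the gas-phase geometries and is set against the gas phase; 0.5 kcal/mol or less counts as about the same. The calculation gives this step a barrier of 14.6 kcal/mol in the gas phase.

In acetonitrile the conductor-like model lowers the barrier by 2.2 kcal/mol and SMD lowers it by 3.0 kcal/mol. In toluene the conductor-like model lowers the barrier by 1.1 kcal/mol and SMD lowers it by 1.5 kcal/mol. In the conductor-like model the barrier comes out 1.1 kcal/mol lower in acetonitrile than in toluene.

Charges are IAO charges. The labelled atoms are C8, N5 and O9 of the three-atom chain and C4 and C7 of the carbon-carbon double bond as drawn in the reactant; at them C8-C4 and O9-C7 form, C8-N5 drops to a double bond and C4-C7 drops to a single bond.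

The labelled atoms bear about as much charge, whatever its sign, at the transition state as at the reactant end of the path. In every 100 steps computed alike whose labelled atoms bear about as much charge, signs aside, at the transition state, acetonitrile in the conductor-like model lowers the barrier in 51, raises it in 16 and leaves it about the same in 33: this step belongs to the 51 with the lower barrier; in SMD acetonitrile lowers this step's barrier.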